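The question is how high the barrier of the step `FC(F)(F)O/[CH:3]=[CH:5]/[CH:7]=[CH:4]/CCCC[CH:2]=[CH2:9]>>FC(F)(F)O[C@H:3]1[CH2:9][C@H:2]2CCCC[C@H:4]2[CH:7]=[CH:5]1` is, and how that number changes with the level of theory and the medium.

In the reactant, C3 carries the trifluoromethoxy group through its oxygen and is doubly bonded to C5. C5 is joined to C7, and C7 is doubly bonded to C4. C4 carries a chain of four methylene groups that ends at C2, and C2 is doubly bonded to the terminal methylene carbon C9. As drawn, from left to right, this step is an intramolecular Diels-Alder reaction. Two bonds form, C4-C2 and C3-C9. C7-C5 rises to a double bond, and C4-C7, C5-C3 and C2-C9 each drop to a single bond. The product has two six-membered rings that share one bond. The path taken here has a cis ring fusion at its saddle point.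

The forecaster reasoned that the oxygen on C3 would donate toward the diene and that the trifluoromethyl group would strongly reduce this donation. It concluded that the diene would be only weakly activated. The terminal alkene was thought by the forecaster to be unactivated, so the step should be an essentially neutral, thermally driven process. The forecaster argued that the tether in a cis-fused geometry would lift the barrier somewhat. The forecaster reasoned that turning two pi bonds into two sigma bonds would make the step exothermic. It also expected the new ring system and the lost conjugation of the diene to temper that release.

Numbers need a convention: unless something else is named, an energy here is an electronic energy at ωB97M-V/def2-TZVP on geometries from B3LYP-D3(BJ)/def2-SVP in the gas phase, and a barrier is counted from the minimum at the reactant end of the path. The calculation gives a barrier of 20.2 kcal/mol in electronic energy above the minimum at the reactant end of the path at ωB97M-V/def2-TZVP//B3LYP-D3(BJ)/def2-SVP in the gas phase. The blind forecast of 31.0 kcal/mol for the barrier in electronic energy above the minimum at the reactant end of the path at ωB97M-V/def2-TZVP//B3LYP-D3(BJ)/def2-SVP in the gas phase lies 10.8 kcal/mol over the calculated value.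

Now the level of theory: the barrier in electronic energy above the minimum at the reactant end of the path in the gas phase, always with the saddle point and the minima on both sides as optimised at B3LYP-D3(BJ)/def2-SVP, comes to 14.0 kcal/mol at B3LYP-D3(BJ)/def2-SVP, 14.6 kcal/mol at B3LYP-D3(BJ)/6-31G(d), 14.8 kcal/mol at PBE0-D3(BJ)/def2-TZVP, 20.2 kcal/mol at ωB97X-D/6-311+G(d,p) and 20.2 kcal/mol at ωB97M-V/def2-TZVP. Each of these can be set against the level of the geometry. Going from B3LYP-D3(BJ)/def2-SVP to B3LYP-D3(BJ)/6-31G(d)//B3LYP-D3(BJ)/def2-SVP, in electronic energy in the gas phase, moves the barrier, counted from the minimum at the reactant end of the path, by 0.6 kcal/mol, which counts as about the same. The next case runs the same way: going from B3LYP-D3(BJ)/def2-SVP to PBE0-D3(BJ)/def2-TZVP//B3LYP-D3(BJ)/def2-SVP, in electronic energy in the gas phase, moves the barrier, counted from the minimum at the reactant end of the path, by 0.8 kcal/mol, which counts as about the same. The third case stands apart: going from B3LYP-D3(BJ)/def2-SVP to ωB97X-D/6-311+G(d,p)//B3LYP-D3(BJ)/def2-SVP, in electronic energy in the gas phase, raises the barrier, counted from the minimum at the reactant end of the path, by 6.3 kcal/mol.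

The medium comes last, with one polar solvent and then a second solvent, each in two continuum models. Going from the gas phase to a conductor-like polarizable continuum model of acetonitrile at B3LYP-D3(BJ)/def2-SVP, in electronic energy, moves the barrier, counted from the minimum at the reactant end of the path, by 0.3 kcal/mol, which counts as about the same. The other model of that solvent follows: going from the gas phase to the SMD (solvation model based on density) continuum model of acetonitrile at B3LYP-D3(BJ)/def2-SVP, in electronic energy, moves the barrier, counted from the minimum at the reactant end of the path, by 0.0 kcal/mol, which counts as about the same. For the second solvent, going from the gas phase to a conductor-like polarizable continuum model of toluene at B3LYP-D3(BJ)/def2-SVP, in electronic energy, moves the barrier, counted from the minimum at the reactant end of the path, by 0.2 kcal/mol, which counts as about the same. Its other model completes the set: going from the gas phase to the SMD (solvation model based on density) continuum model of toluene at B3LYP-D3(BJ)/def2-SVP, in electronic energy, moves the barrier, counted from the minimum at the reactant end of the path, by 0.1 kcal/mol, which counts as about the same.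

The path closes with a reaction energy of -44.1 kcal/mol in electronic energy between the minima at the two ends of the path at B3LYP-D3(BJ)/def2-SVP in the gas phase. It also carries a reaction energy of -45.2 kcal/mol in electronic energy between the minima at the two ends of the path at ωB97M-V/def2-TZVP//B3LYP-D3(BJ)/def2-SVP in the gas phase. The blind forecast of -40.0 kcal/mol for the reaction energy in electronic energy between the minima at the two ends of the path at ωB97M-V/def2-TZVP//B3LYP-D3(BJ)/def2-SVP in the gas phase lies 5.2 kcal/mol over the calculated value.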